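Two dienes meet the same partner, `O=C/[CH:9]=[CH:5]/Cl`, which carries an aldehyde group on C9 and a chlorine on C5. One diene is `[CH2:1]=[CH:6][C:3](=[CH2:7])C1CC1`, the cyclopropyl member; the other is `[CH2:1]=[CH:6][C:3](=[CH2:7])C`, the methyl member. In both, the varied group sits on C3, an inner carbon of the diene, and C3 picks up no new bond of its own. C7 is a methylene end next to C3, and it bonds to C5; the other end, C1, bonds to C9. Two bonds form, C1-C9 and C7-C5, and a six-membered ring closes in each product, `O=C[C@@H:9]1[CH2:1][CH:6]=[C:3](C2CC2)[CH2:7][C@H:5]1Cl` and `C[C:3]1=[CH:6][CH2:1][C@@H:9](C=O)[C@H:5](Cl)[CH2:7]1`. C6-C3 rises to a double bond, while C1-C6, C3-C7 and C9-C5 each drop to a single bond. So the group stands on an atom whose bonds change order, right beside an atom that gains a new bond.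

From the structures alone, one would expect the barrier to depend mainly on how well the diene gives electrons to the partner. The forecaster reasoned that a cyclopropyl ring would give electrons to the diene more strongly than a methyl group. It argued that the bent ring bonds should overlap well with the neighbouring double bonds. The forecaster expected some of that gain to be lost to the size of the ring near C7. It concluded that the cyclopropyl member would have the lower barrier, by a gap trimmed by that loss.

Unless something else is named, an energy here is an electronic energy at ωB97M-V/def2-TZVP on geometries from B3LYP-D3(BJ)/def2-SVP in the gas phase, and a barrier is counted from the separated molecules. The order of the two barriers: the blind forecast that the cyclopropyl member would have the lower barrier holds: the barrier in electronic energy above the separated molecules at ωB97M-V/def2-TZVP//B3LYP-D3(BJ)/def2-SVP in the gas phase for the cyclopropyl member, 15.9 kcal/mol, is lower than that for the methyl member, 17.1 kcal/mol. Between the two members, the barrier in electronic energy above the separated molecules at ωB97M-V/def2-TZVP//B3LYP-D3(BJ)/def2-SVP in the gas phase of the cyclopropyl member lies 1.2 kcal/mol below that of the methyl member. As for the size of that gap, the blind forecast of 1.8 kcal/mol for the gap by which the cyclopropyl member would lie below the other, both barriers taken in electronic energy above the separated molecules at ωB97M-V/def2-TZVP//B3LYP-D3(BJ)/def2-SVP in the gas phase, came out 0.6 kcal/mol too large, which counts as a hit.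

What happens at the two new bonds? The group stands on C3, next to C7. The next bond to ask about is C7-C5, then C1-C9. The bond orders are of Wiberg's kind, in the IAO basis, at B3LYP-D3(BJ)/def2-SVP. At the transition state of the cyclopropyl member, C1-C9 is less advanced than C7-C5. C7-C5 is further along than C1-C9 at the transition state of the methyl member.

Now the two members side by side. The two members are about the same in the mean share of their change in bond order that the two forming bonds have made, the share of its change in bond order that C1-C9 has made, the share of its change in bond order that C7-C5 has made and the synchronicity, all at the transition state. The transition state is early in both members. The step ends in the six-membered rings drawn above, and the reaction energy in electronic energy between the separate, relaxed molecules of the two sides at ωB97M-V/def2-TZVP//B3LYP-D3(BJ)/def2-SVP in the gas phase for the methyl member, -48.1 kcal/mol, and that for the cyclopropyl member, -48.5 kcal/mol, are about the same. One more pair of barriers closes the comparison: the barrier in electronic energy above the separated molecules at B3LYP-D3(BJ)/def2-SVP in the gas phase for the cyclopropyl member, 7.5 kcal/mol, is lower than that for the methyl member, 9.6 kcal/mol.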